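`C/N=[C:8]1\[O:1][CH2:7][CH2:5]1`

The bonds that change lie in a ring of four atoms at the saddle point: O1, C7, C5 and C8. In the reactant `C/N=[C:8]1\[O:1][CH2:7][CH2:5]1` these atoms are joined by four single bonds, and C8 carries in addition a double bond to the nitrogen atom of the methylimino group. The step is `C/N=[C:8]1\[O:1][CH2:7][CH2:5]1>>CN=[C:8]=[CH2:5].[O:1]=[CH2:7]`. C5-C7 breaks and C8-O1 breaks, so the molecule comes apart into two fragments. C8-C5 rises to a double bond, which leaves C8 doubly bonded on both sides in `C=C=NC`. C7-O1 rises to a double bond, and the methylene carbon C7 departs with the oxygen atom as `C=O`. Two single bonds are given up and two single bonds turn into double bonds in the same step.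

How high is the climb to this saddle point, and how does the answer depend on the level at which it is evaluated? The saddle point and the minima on both sides of it were each optimised once; every further level is a single point on those same structures. For the energies that come next, the level is B3LYP-D3(BJ)/def2-SVP in the gas phase and the energies are given in electronic energy, unless something else is named; a barrier is counted from the minimum at the reactant end of the path.

What does a change of level do to the number? The shifts come ahead of the barriers themselves. Going to the second level, the calculation gives the following result: set against B3LYP-D3(BJ)/def2-SVP, M06-2X/def2-TZVP//B3LYP-D3(BJ)/def2-SVP moves the barrier, counted from the minimum at the reactant end of the path, by 0.5 kcal/mol, which counts as about the same, both in electronic energy in the gas phase. For the third level, set against B3LYP-D3(BJ)/def2-SVP, ωB97M-V/def2-TZVP//B3LYP-D3(BJ)/def2-SVP raises the barrier, counted from the minimum at the reactant end of the path, by 1.3 kcal/mol, both in electronic energy in the gas phase.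

Now the heights, in the same order of levels. According to the calculation, with the saddle point and the minima on both sides kept as optimised at B3LYP-D3(BJ)/def2-SVP, the barrier in electronic energy above the minimum at the reactant end of the path in the gas phase comes to 54.8 kcal/mol at B3LYP-D3(BJ)/def2-SVP, 55.2 kcal/mol at M06-2X/def2-TZVP and 56.1 kcal/mol at ωB97M-V/def2-TZVP.

What remains open is where the two fragments end up relative to the reactant. At the level of the geometries the calculation gives a reaction energy in electronic energy between the minima at the two ends of the path at B3LYP-D3(BJ)/def2-SVP in the gas phase that comes to 26.4 kcal/mol. The second level yields a reaction energy in electronic energy between the minima at the two ends of the path at M06-2X/def2-TZVP//B3LYP-D3(BJ)/def2-SVP in the gas phase that comes to 28.6 kcal/mol. The third level yields a reaction energy in electronic energy between the minima at the two ends of the path at ωB97M-V/def2-TZVP//B3LYP-D3(BJ)/def2-SVP in the gas phase that comes to 29.6 kcal/mol.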